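`C/[C:3]([C:2](=O)[C@H:4](C)N)=[CH:5]\N`

Two bonds carry this rearrangement: C4-C5 forms and C4-C2 breaks. In the reactant `C/[C:3]([C:2](=O)[C@H:4](C)N)=[CH:5]\N` the carbonyl carbon C2 is joined both to the amine-bearing stereocentre C4 and to the alkene carbon C3, and C3 is in turn doubly bonded to C5, which carries an amino group of its own. In the product `C[C:3](=[C:2]=O)[C@H:5](N)[C@H:4](C)N` the carbon C4, with its methyl and amino groups, has left C2 and is attached to C5. As drawn, C2-C3 rises to a double bond, so that C2 ends as the central carbon of a cumulated unit with oxygen, and C3-C5 drops to a single bond. C5 becomes a second stereocentre next to C4.

The atoms C2, C3, C4 and C5 are the ones that take part. At the saddle point the reacting atoms form a ring of four atoms. The saddle point and the minima on either side of it were optimised at B3LYP-D3(BJ)/def2-SVP in the gas phase; every other level discussed below is a single point on those geometries.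

What is open is a matter of numbers. How high is the barrier for moving a carbon substituent across this four-atom array? How does the value differ among the levels applied to this saddle point? And what does the dispersion term contribute?

A convention is needed before any energy is quoted: unless something else is named, an energy here is an electronic energy at B3LYP-D3(BJ)/def2-SVP in the gas phase, and a barrier is counted from the minimum at the reactant end of the path. With that settled, on the geometries optimised at B3LYP-D3(BJ)/def2-SVP, the saddle point's and those of the minima on both sides, the barrier in electronic energy above the minimum at the reactant end of the path in the gas phase comes to 72.3 kcal/mol at B3LYP-D3(BJ)/def2-SVP, 73.1 kcal/mol at B3LYP/def2-SVP, 76.6 kcal/mol at M06-2X/def2-TZVP and 76.3 kcal/mol at ωB97M-V/def2-TZVP.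

The reaction energies belong to a separate question, namely where the product minimum lies with respect to the reactant minimum. The geometry's own level yields a reaction energy in electronic energy between the minima at the two ends of the path at B3LYP-D3(BJ)/def2-SVP in the gas phase that comes to 19.9 kcal/mol. Leaving out the dispersion term gives a reaction energy in electronic energy between the minima at the two ends of the path at B3LYP/def2-SVP//B3LYP-D3(BJ)/def2-SVP in the gas phase that comes to 21.0 kcal/mol. The next level in the series returns a reaction energy in electronic energy between the minima at the two ends of the path at M06-2X/def2-TZVP//B3LYP-D3(BJ)/def2-SVP in the gas phase that comes to 16.8 kcal/mol. The remaining one has a reaction energy in electronic energy between the minima at the two ends of the path at ωB97M-V/def2-TZVP//B3LYP-D3(BJ)/def2-SVP in the gas phase that comes to 17.0 kcal/mol.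

The shifts of the barrier against the geometry's own level can now be stated, in the same order of levels. On the dispersion term, at B3LYP-D3(BJ)/def2-SVP, in electronic energy, the D3(BJ) dispersion term moves the barrier, counted from the minimum at the reactant end of the path, by 0.8 kcal/mol, which counts as about the same. For the next level, in electronic energy in the gas phase, the change from B3LYP-D3(BJ)/def2-SVP to M06-2X/def2-TZVP//B3LYP-D3(BJ)/def2-SVP raises the barrier, counted from the minimum at the reactant end of the path, by 4.3 kcal/mol. For the remaining level, in electronic energy in the gas phase, the change from B3LYP-D3(BJ)/def2-SVP to ωB97M-V/def2-TZVP//B3LYP-D3(BJ)/def2-SVP raises the barrier, counted from the minimum at the reactant end of the path, by 4.0 kcal/mol.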